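Start with the groups that sit at the reacting atoms in `C[C:3]#[N+:2][CH2-:1].C[C:6](C)=[N:5]CC#N>>C[C:3]1=[N:2][CH2:1][N:5](CC#N)[C:6]1(C)C`.

The step drawn here, read from left to right, is a 1,3-dipolar cycloaddition of a nitrile ylide to an imine.

The nitrile ylide offers a chain of three reacting atoms: C3, N2 and C1. C3 carries a methyl group and is drawn with a triple bond to N2, which bears a formal positive charge. C1 is a methylene end with a formal negative charge. In the imine, C6 carries two methyl groups and is drawn with a double bond to N5. N5 carries a cyanomethyl group, a methylene that links it to a cyano group.

The product is one molecule with no formal charges and a five-membered ring made of C3, N2, C1, N5 and C6. Two bonds form. C3-C6 joins the methyl-bearing carbon of the ylide to the carbon of the imine that holds two methyl groups. C1-N5 joins the methylene end of the ylide to the imine nitrogen. No pair of atoms bonded on the left comes apart on the right. C6-N5 drops to a single bond, and the triple bond of the ylide is drawn as a double bond in the product. N5 is now a ring nitrogen with three single bonds.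

The geometries, the harmonic frequencies and the energies all come from one level, B3LYP-D3(BJ)/def2-SVP in the gas phase; in this class two molecules become one; the two reaction energies told here are taken between the separate, relaxed molecules of the two sides, as the product side's energy less the reactant side's.

A correction of +5.9 kcal/mol leads from this step's reaction energy of -62.6 kcal/mol in electronic energy to -56.7 kcal/mol with zero-point energy.

The correction is a change in zero-point energy, the energy that every vibration keeps even at absolute zero: where two molecules join, part of their translation and rotation turns into new vibrations, which add to the product side's zero-point energy.

Whatever the class, over 22,029 computed steps in which two molecules become one, the largest with 28 non-hydrogen atoms, the corrections have their median at +4.5 kcal/mol; +3.4 kcal/mol to +5.6 kcal/mol holds four in five; so a step of no known class is estimated by its electronic reaction energy plus 4.5 kcal/mol, with 1.1 kcal/mol as the margin. That margin comes from the classes counted, most of them cycloadditions, and holds less often outside them.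

+5.9 kcal/mol is the median correction of 45 counted steps of this one class; four in five of them lie from +5.7 kcal/mol to +6.5 kcal/mol; this step's own correction lies inside that range.

With the class known, add 5.9 kcal/mol to a further step's electronic reaction energy to get the one with zero-point energy, with a margin of 0.6 kcal/mol, as far as that range reaches from the median; both margins are on the correction between the two kinds of energy, neither on the level's own error.

Here the rule by the count of molecules yields -58.1 kcal/mol and the calculation -56.7 kcal/mol: a gap of 1.4 kcal/mol, outside that rule's margin of 1.1 kcal/mol.

The class's rule on this step: -62.6 kcal/mol plus 5.9 kcal/mol gives -56.7 kcal/mol, which is the computed value to the tenth; the nearer estimate is the class's.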